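I start with what the forecaster could see: the structures, the bonds that change, the level and the medium. It could see no number from the calculation. I begin where it began, with the drawing, and I take it atom by atom.

The step as drawn: `Fc1c(F)c(F)c([N:3]=[N+:7]=[N-:8])c(F)c1F.C[C:9]#[C:5]Br>>C[c:9]1[n:3](-c2c(F)c(F)c(F)c(F)c2F)[n:7][n:8][c:5]1Br`.

The step drawn here, read from left to right, is a 1,3-dipolar cycloaddition of an azide to an alkyne.

Partner A is `[N-:8]=[N+:7]=[N:3]c1c(F)c(F)c(F)c(F)c1F`, which bears N3, N7 and N8, and partner B is `C[C:9]#[C:5]Br`, which bears C5 and C9.

Now I read the drawing. The azide chain runs N3, N7, N8. N3 carries the aromatic ring, and that ring carries five fluorines. N7 is the central nitrogen, with the formal positive charge. N8 is the terminal nitrogen, with the formal negative charge. On the other molecule, C9 and C5 are joined by the triple bond. C9 carries the methyl group and C5 carries the bromine. In the product, N3-C9 forms and N8-C5 forms. The product has a five-membered ring of three nitrogens and two carbons. No atom leaves and no hydrogen moves. I fix all of that before I go on.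

What would somebody with only this drawing conclude? The forecaster reasoned that neither partner had any special activation. It thought the triple bond would have to be given up before the new ring paid anything back. The forecaster reasoned that the aryl group near C9 and the methyl group would add to the barrier. It guessed a figure for the barrier from these costs.

Then the lengths. The forecaster thought N8 would be the reactive end of the dipole. It expected N8-C5 to be the shorter forming bond at the saddle point. It mistook N3 for the less nucleophilic nitrogen, though in an azide the substituted nitrogen is the nucleophilic end, and it reasoned that the aryl group would get in the way of the approach. So it expected N3-C9 to stay the longer one.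

Last, the look of the saddle point. It judged that both forming bonds would stay long against the product. The forecaster concluded that the transition state would be central, at about the midpoint of the path.

That ends the forecast. Now I turn to the calculation, one question at a time. The level is ωB97M-V/def2-TZVP//B3LYP-D3(BJ)/def2-SVP in the gas phase and the energies are given in electronic energy, unless something else is named; a barrier is counted from the separated molecules.

I want the overall balance before the climb. Across the whole step I find a reaction energy in electronic energy between the separate, relaxed molecules of the two sides at ωB97M-V/def2-TZVP//B3LYP-D3(BJ)/def2-SVP in the gas phase that comes to -74.2 kcal/mol.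

How high is the climb? The barrier in electronic energy above the separated molecules in the gas phase, always with the saddle point and the minima on both sides as optimised at B3LYP-D3(BJ)/def2-SVP, comes to 14.1 kcal/mol at B3LYP-D3(BJ)/def2-SVP, 19.1 kcal/mol at B3LYP/6-31G(d), 18.1 kcal/mol at M06-2X/6-31G(d), 22.4 kcal/mol at ωB97X-D/def2-TZVP and 19.5 kcal/mol at ωB97M-V/def2-TZVP. The blind forecast of 26.0 kcal/mol for the barrier in electronic energy above the separated molecules at ωB97M-V/def2-TZVP//B3LYP-D3(BJ)/def2-SVP in the gas phase came out 6.5 kcal/mol too high.

What does each partner pay to reach its shape at the saddle point? I note an electronic distortion energy of partner A of 17.7 kcal/mol at B3LYP-D3(BJ)/def2-SVP in the gas phase and an electronic distortion energy of partner B of 10.8 kcal/mol at B3LYP-D3(BJ)/def2-SVP in the gas phase. The distorted partners then meet with an electronic interaction energy of -14.5 kcal/mol between the two distorted partners at the transition state at B3LYP-D3(BJ)/def2-SVP in the gas phase.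

Next, the frontier orbitals, one partner at a time. For partner A I write down the HOMO of partner A at -7.0 eV at B3LYP-D3(BJ)/def2-SVP and the LUMO of partner A at -1.8 eV at B3LYP-D3(BJ)/def2-SVP. For partner B I write down the HOMO of partner B at -6.9 eV at B3LYP-D3(BJ)/def2-SVP and the LUMO of partner B at 0.3 eV at B3LYP-D3(BJ)/def2-SVP. The gap from the HOMO of partner B to the LUMO of partner A at B3LYP-D3(BJ)/def2-SVP, 5.2 eV, is smaller than the gap from the HOMO of partner A to the LUMO of partner B at B3LYP-D3(BJ)/def2-SVP, 7.3 eV.

Now the geometry of the saddle point, one forming bond at a time. The optimised structure has an N3-C9 distance of 2.29 Å at the transition state. The forecast of 2.28 Å for N3-C9 came out 0.01 Å too short, which counts as a hit.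

On to the other forming bond, where the calculation shows an N8-C5 distance of 2.15 Å. The forecast of 2.16 Å for N8-C5 came out 0.01 Å too long, which counts as a hit.

For scale, I set beside these an N3-C9 distance of 1.37 Å at the product end of the path and an N8-C5 distance of 1.36 Å.

I move from distances to electrons. By bond order is meant the Wiberg bond order in the IAO basis, by charge the IAO charge, at B3LYP-D3(BJ)/def2-SVP. The charge comes first. Partner A has taken up 0.04 e of charge at the transition state, and partner B has given up 0.04 e of charge at the transition state.

How far have the bonds come? The saddle point carries an N3-C9 bond order of 0.22 at the transition state and an N8-C5 bond order of 0.30. The bonds that were there from the start stand at an N7-N8 bond order of 2.16 and a C9-C5 bond order of 2.44. N3-C9 has made 18% of its change in bond order, and N8-C5 has made 23% of its change in bond order. I also write down a synchronicity of 0.89 at the transition state. The path has a single stage. On average the two forming bonds stand at 21% of their change in bond order at the transition state. The blind forecast that the transition state would be central does not hold: this is an early transition state.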